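Bonds to make and break, read off `C[C:2]([CH3:6])=[CH:8][CH-:7][N+:1]#[C:10]C1CCCC1>>C[C:2](=[CH2:6])/[CH:8]=[CH:7]\[N:1]=[CH:10]\C1CCCC1`: H6-C10 forms and H6-C6 breaks.

As drawn, from left to right, this step is a [1,6] shift of hydrogen from a methyl group, cis to the dipole on the far carbon of the vinyl group, to the nitrile carbon of a C-vinyl nitrile ylide, giving a 2-azatriene.

Now the reactant, atom by atom. It carries two formal charges, plus on N1 and minus on C7, and the product carries none. C7 bears one hydrogen and is bonded to C8 and N1. C8 also bears one hydrogen and is drawn with a double bond to C2. C2 carries two methyl groups, and C6 is the carbon of one of them, with H6 among its three hydrogens. At the far end of the chain, C10 has no hydrogen in the reactant: its partners are N1 and a cyclopentyl ring of five carbons. H6 passes from C6 to C10, leaving C6 as a methylene end with two hydrogens. C6-C2 rises to a double bond. C2-C8 drops to a single bond. C8-C7 rises to a double bond. The carbon-nitrogen triple bond of the reactant is a double bond in the product. In the product, C10 bears the former H6 and the cyclopentyl ring, and C2 carries the second methyl group.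

A barrier is counted from the reactant at its lowest located minimum; every structure stays as optimised in the gas phase; a solvent model changes the energy alone; one level serves throughout, B3LYP-D3(BJ)/def2-SVP, and the energies are electronic. For this step the calculation gives a barrier of 14.0 kcal/mol in a conductor-like polarizable continuum model of acetonitrile and of 14.8 kcal/mol in the SMD (solvation model based on density) continuum model of acetonitrile; that makes a shift of +0.8 kcal/mol. Looking at all 166 counted steps of this class, eight of ten shifts lie from +0.5 kcal/mol to +0.8 kcal/mol, around a median of +0.6 kcal/mol; this step, itself not counted, lies at the upper edge of that span. Turning to a further step of this class, add 0.6 kcal/mol to the value in the conductor-like model of acetonitrile, and the result estimates that step's barrier in the SMD model of acetonitrile; the margin on that is 0.2 kcal/mol (so far does the span reach from its median); no error of a continuum model is in that margin, only the spread of the shift. For the step at hand, 14.0 kcal/mol plus 0.6 kcal/mol gives 14.6 kcal/mol, beside 14.8 kcal/mol computed in the SMD model of acetonitrile, so that 0.2 kcal/mol lies between the two, inside the margin; without the 0.6 kcal/mol of the rule the gap is 0.8 kcal/mol.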